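`c1cc[c:8]([N+:7]#[C-:6])c(C2CCCC2)c1`

Bonds to deal with: C8-C6 has to form and C8-N7 has to break, in `c1cc[c:8]([N+:7]#[C-:6])c(C2CCCC2)c1>>c1cc[c:8]([C:6]#[N:7])c(C2CCCC2)c1`. The step drawn here, read from left to right, is a rearrangement of an isocyanide to a nitrile.

Note to self on who is who. C8 is the carbon of the benzene ring that carries the reacting group, and in the reactant it is bonded to N7. N7 is the middle atom of that group: it has C8 on one side and C6 on the other, is joined to C6 by a triple bond, and carries the formal positive charge. C6 is the terminal atom, bonded to N7 alone, and carries the formal negative charge. The ring carbon next to C8 bears a cyclopentyl group, a saturated five-membered ring attached through one of its carbons. The other four positions of the benzene ring bear hydrogen. None of the atoms in the benzene ring other than C8 is labelled, and neither is any atom of the cyclopentyl group. This is one molecule going to one molecule, with no partner and no atom gained or lost. One bond forms and one breaks, and the carbon-nitrogen triple bond is drawn on both sides of the arrow. In the product C8 bears C6, C6 sits between C8 and N7, N7 is now the terminal atom, and neither of them carries a formal charge.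

Barriers from the reactant at its lowest located minimum, in electronic energy, in the gas phase, on geometries optimised at B3LYP-D3(BJ)/def2-SVP. At B3LYP-D3(BJ)/def2-SVP this step's barrier is 41.9 kcal/mol, at B3LYP-D3(BJ)/def2-TZVP 39.2 kcal/mol: a move by -2.7 kcal/mol. For that change the class's median is -2.8 kcal/mol over 192 steps computed alike; eight of ten lie between -3.4 kcal/mol and -2.5 kcal/mol; this step lies inside that span. Add the class's median to a barrier at B3LYP-D3(BJ)/def2-SVP: in eight of ten or more of these steps the sum lay within 0.6 kcal/mol of the barrier at B3LYP-D3(BJ)/def2-TZVP; on a next step of the class allow for as much. On this step itself 41.9 kcal/mol with the median added gives 39.1 kcal/mol, 0.1 kcal/mol from the 39.2 kcal/mol at B3LYP-D3(BJ)/def2-TZVP: within that allowance.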